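How does `O=[C:8]1[CH2:4][CH:7]=[CH:9][C@@H:6](Cc2ccccc2)[O:3]1` lose carbon dioxide, and what happens to its bonds on the way to `C=C/C=C/Cc1ccccc1`?

Start at the reactant end of the path, with the ring whole. It has six members: O3, C8, C4, C7, C9 and C6. C8 carries the carbonyl oxygen and sits between the ring oxygen O3 and the methylene carbon C4. C7 and C9 share the ring's double bond. C6 bears the benzyl group and is bonded to O3, which closes the ring. The whole reaction is written as `O=[C:8]1[CH2:4][CH:7]=[CH:9][C@@H:6](Cc2ccccc2)[O:3]1>>O=[C:8]=[O:3].c1ccc(C/[CH:6]=[CH:9]/[CH:7]=[CH2:4])cc1`.

Now set the two ends of that reaction side by side, and you can read off what has to change. Two ring bonds break, C4-C8 and C6-O3. O3 stays on C8, O3-C8 rises to a double bond, and C8 leaves with both oxygens as `O=C=O`. The four carbons C4, C7, C9 and C6 remain one chain. In that chain, C4-C7 rises to a double bond, C9-C6 rises to a double bond, and C7-C9 drops to a single bond. The benzyl group stays on C6, and the chain with its two double bonds is the diene `C=C/C=C/Cc1ccccc1`.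

Two questions are open. Where along the path does the transition state lie? And do C4-C8 and C6-O3 change together, or one after the other?

Those two breaking bonds are the ones to watch. By bond order is meant the Wiberg bond order in the IAO basis. What follows is electronic energy at B3LYP-D3(BJ)/def2-SVP in the gas phase wherever nothing else is named, with each barrier counted from the minimum at the reactant end of the path.

Stop on the climb and look at the two ring bonds that tie the carbon dioxide unit to the chain of four carbons, one on the carbon side and one on the oxygen side. 24% into the stretch of the path in which the bonds change, the electronic energy at B3LYP-D3(BJ)/def2-SVP in the gas phase stands at 27.6 kcal/mol above the minimum at the reactant end of the path; C4-C8 is 1.56 Å long (bond order 0.90), C6-O3 is 1.89 Å long (0.64).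

Go on to the top of the climb, which is where the first question leads. The transition state lies at 53% of the stretch of the path in which the bonds change, and judged by how far the bond changes have come, the transition state is central. The climb to that point comes out as a 36.5 kcal/mol barrier in electronic energy above the minimum at the reactant end of the path at B3LYP-D3(BJ)/def2-SVP in the gas phase. Beside it stands a 42.1 kcal/mol barrier in electronic energy above the minimum at the reactant end of the path at ωB97M-V/def2-TZVP//B3LYP-D3(BJ)/def2-SVP in the gas phase.

Which of the two ring bonds has come further at that saddle point? C6-O3 is further along than C4-C8 at the transition state.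

Past the top, look at the same two bonds once more. 74% into the stretch of the path in which the bonds change, the electronic energy at B3LYP-D3(BJ)/def2-SVP in the gas phase stands at 30.4 kcal/mol above the minimum at the reactant end of the path; C4-C8 is 2.05 Å long (bond order 0.29), C6-O3 is 2.34 Å long (0.08).

That leaves your second question, the sequence of the two breaking bonds. Take the place on the path where each one reaches its midpoint. C6-O3 is half changed at 39% of the stretch of the path in which the bonds change, and C4-C8 is half changed at 61% of that stretch. The path runs in one stage, and along the path C6-O3 changes before C4-C8.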